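Let us start with what sits on the reacting atoms, and you can read all of it off the drawing: `O=[C:6]=[CH2:2].CS[C:8]#[C:3]C>>CS[C:8]1=[C:3](C)[C:6](=O)[CH2:2]1`. As drawn, from left to right, this step is a [2+2] cycloaddition of a ketene with an alkyne to a cyclobutenone. Take the ketene. C2 is a methylene end, with two hydrogens and a double bond to C6. C6 bears no hydrogen and carries the oxygen through a second double bond, so it stands between two double bonds. And the alkyne? Neither end of its triple bond has a hydrogen. C8 bears a methylthio group, attached through sulfur, and C3 bears a methyl group. So the two ends of C3-C8 differ: sulfur on one, carbon on the other. Which end of the ketene meets which end of the alkyne? The drawing answers that. The methylene end C2 pairs with the sulfur-bearing C8, and the new bond C2-C8 forms. C6, which holds the oxygen, pairs with the methyl-bearing C3, and the new bond C6-C3 forms. Two bonds form, then, and none breaks. What happens to the bonds already there? C2-C6 drops to a single bond, and C3-C8 drops to a double bond. The double bond from C6 to oxygen stands in both structures. What is new in the product? A ring of four carbons, closed by those two new bonds, with a ketone carbon at C6, a ring methylene at C2, and the methyl and methylthio groups on the double bond between C3 and C8.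

Barriers from the separated molecules, in electronic energy, in the gas phase, on geometries optimised at B3LYP-D3(BJ)/def2-SVP. 20.4 kcal/mol at B3LYP/def2-SVP, 14.7 kcal/mol at B3LYP-D3(BJ)/def2-SVP: this step's barrier moves by -5.7 kcal/mol between the two. The 70 steps of its class computed alike show -6.3 kcal/mol in the median for that change, eight of ten between -8.0 kcal/mol and -4.7 kcal/mol: this step lies inside that span. A next step of this class computed alike: its barrier at B3LYP/def2-SVP plus the class's median, give or take 1.7 kcal/mol, is what to expect at B3LYP-D3(BJ)/def2-SVP: it held in eight of ten or more of these steps. On this step itself 20.4 kcal/mol with the median added gives 14.1 kcal/mol, 0.6 kcal/mol from the 14.7 kcal/mol at B3LYP-D3(BJ)/def2-SVP: within that allowance; with nothing added the two barriers lie 5.7 kcal/mol apart; this step is itself among the 70 steps counted.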